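`CC[C:1]1=[C:7](C#N)[C@@H:2]2O[C@H:9]1[CH:5]=[CH:3]2`

Bonds to sort out for this one: C2-C7 and C9-C1, on the labelled drawing `CC[C:1]1=[C:7](C#N)[C@@H:2]2O[C@H:9]1[CH:5]=[CH:3]2>>CC[C:1]#[C:7]C#N.o1[cH:2][cH:3][cH:5][cH:9]1`. The step drawn here, read from left to right, is a retro-Diels-Alder loss of an alkyne from a 7-oxanorbornadiene to a furan.

Left side, one molecule: a six-membered carbon ring spanned by an oxygen bridge. Right side, two molecules: the open-chain alkyne `CC[C:1]#[C:7]C#N` and furan `[cH:5]1[cH:3][cH:2]o[cH:9]1`, a five-membered ring with the oxygen in it. C2-C7 breaks and C9-C1 breaks, both carbon-carbon bonds, and those two cuts separate the C1 and C7 pair from the ring that holds the oxygen. Nothing forms between atoms that start out unbonded: what is new on the product side lies on pairs that were already joined. C1-C7 rises to a triple bond in the alkyne. In the furan, C2-C3 rises to a double bond, C5-C9 rises to a double bond, and C3-C5 drops to a single bond. At the reacting atoms, C1 carries the ethyl group and C7 carries the cyano group. C2 and C9 each carry one hydrogen and the bridging oxygen. Both of these are drawn as stereocentres on the left side and as plain ring carbons of the furan on the right.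

A single level serves throughout, B3LYP-D3(BJ)/def2-SVP in the gas phase, for geometries and harmonic frequencies too; for both reaction energies the reactant side's energy is taken off the product side's: a difference between the separate, relaxed molecules of the two sides; the class is one in which one molecule becomes two. A correction of -3.1 kcal/mol leads from this step's reaction energy of 11.7 kcal/mol in electronic energy to 8.6 kcal/mol with zero-point energy. Zero-point energy is what vibrations hold even at absolute zero; where one molecule splits, some of its vibrations turn into translation and rotation of the two parts, which takes from the product side's zero-point energy. Taking every class together, over 8,144 computed steps in which one molecule becomes two, none larger than 24 non-hydrogen atoms, the corrections centre on a median of -3.8 kcal/mol, with four in five between -5.0 kcal/mol and -2.4 kcal/mol; for any such step of a class not counted here: take 3.8 kcal/mol off its electronic reaction energy; margin 1.4 kcal/mol. In this one class 242 steps are counted: median correction -3.8 kcal/mol, four fifths of them between -4.4 kcal/mol and -3.0 kcal/mol; this step lies inside that range. The class's rule gives a further step's reaction energy with zero-point energy as its electronic reaction energy less 3.8 kcal/mol, give or take 0.8 kcal/mol, that range's farthest reach from its median; both margins are on the correction between the two kinds of energy, neither on the level's own error. For this step the coarser estimate is 7.9 kcal/mol, the computed value 8.6 kcal/mol: 0.7 kcal/mol away, inside the coarser rule's margin of 1.4 kcal/mol. By the class's rule the estimate is 11.7 kcal/mol less 3.8 kcal/mol, or 7.9 kcal/mol: a gap of 0.7 kcal/mol to the computed 8.6 kcal/mol, inside that rule's margin of 0.8 kcal/mol; on this step neither rule is the closer.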